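The bonds to be made and broken can be read from the reaction as drawn, `FC(F)(F)[C:7]1=[C:5](Cl)[CH2:9][C:1](=[O:4])[CH2:6]1>>[O+:4]#[C-:1].FC(F)(F)[C:7]([C:5](Cl)=[CH2:9])=[CH2:6]`. The starting material is the ketone `[O:4]=[C:1]1[CH2:9][C:5](Cl)=[C:7](C(F)(F)F)[CH2:6]1`, a ring of five atoms: the carbonyl carbon C1, the methylene carbon C6, the alkene carbons C7 and C5, and the methylene carbon C9, which closes back to C1. C1 carries O4 as its carbonyl oxygen, C5 carries the chlorine, and C7 carries the trifluoromethyl group. On the product side stand carbon monoxide, `[C-:1]#[O+:4]`, and the diene `[CH2:9]=[C:5](Cl)[C:7](=[CH2:6])C(F)(F)F`. Two bonds must break, C9-C1 and C6-C1, and these are the only two links between C1 and the rest of the ring. No pair of atoms that stands apart in the reactant ends up bonded in the products: the step makes no new connection between atoms. What is made is bond order. C9-C5 rises to a double bond and C7-C6 rises to a double bond, while C5-C7, the double bond of the ring, drops to a single bond. C1-O4, a double bond in the ketone, becomes the triple bond of carbon monoxide. The four remaining carbons then form an open chain, C9, C5, C7, C6, with methylene ends at C9 and C6, the chlorine still on C5 and the trifluoromethyl group still on C7. The two breaking bonds are different as drawn: C9-C1 has the chlorine-bearing C5 at its C9 end, and C6-C1 has C7, with its trifluoromethyl group, at its C6 end. Both must go for carbon monoxide to leave. What does it cost to take C1 and O4 out of the ring?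

Each number in a solvent rests on single points at the gas-phase geometries, in electronic energy at B3LYP-D3(BJ)/def2-SVP, and is set against the gas phase; the barrier is counted from the minimum at the reactant end of the path; up to 0.5 kcal/mol counts as about the same. For the departure of C1 with O4, the calculation finds a barrier of 54.8 kcal/mol in the gas phase. In acetonitrile the conductor-like model raises the barrier by 1.6 kcal/mol and SMD raises it by 3.7 kcal/mol. In toluene the conductor-like model raises the barrier by 1.0 kcal/mol and SMD raises it by 3.2 kcal/mol. Acetonitrile leaves the barrier 0.6 kcal/mol above where toluene leaves it, both in the conductor-like model. By charge is meant the IAO charge. The labelled atoms are C1, C5, C6, C7, C9 and O4, the ring of the drawn ketone and its oxygen: C9-C1 and C6-C1 break, C9-C5 and C7-C6 rise to double bonds, C5-C7 drops to a single bond, and C1-O4 goes from a double bond to a triple bond. Signs aside, the labelled atoms bear 0.41 e less charge at the transition state than at the reactant end of the path. Of every 100 steps computed alike whose labelled atoms bear over 0.10 e less charge, signs aside, at the transition state, acetonitrile in the conductor-like model lowers the barrier in 31, leaves it about the same in 36 and raises it in 33: this step is one of the 33 with the higher barrier; in SMD acetonitrile raises this step's barrier.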